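Take the drawn reaction first: `C(=O)(OCCc1ccc(O)cc1)C[C@@H]1C(=CO[C@H]([C@H]1[CH:6]=[CH2:7])O)C(=O)OC.C1(CCCCC1)[C:8]#[N+:1][O-:9]>>C1(=CO[C@H]([C@H]([C@@H]1CC(=O)OCCc1ccc(cc1)O)[C@@H:6]1[CH2:7][C:8](C2CCCCC2)=[N:1][O:9]1)O)C(OC)=O`. What do you see on the left? The substrate is built on a six-membered ring with one ring oxygen, a hydroxyl group and a methyl ester. Its vinyl group is the pair C6 and C7, with C7 as the terminal methylene. The cyclohexyl nitrile oxide carries the chain C8, N1, O9, with the cyclohexyl group on C8. And on the right? The product holds a new five-membered ring. In it, C7 is bonded to C8 and C6 to O9. Read left to right, the step is a cycloaddition of a nitrile oxide to a terminal alkene.

What might somebody reason from these drawings? The forecaster saw the structures, the changing bonds, the method and the questions, and no number. The forecaster reasoned that the carbon end of the dipole had the larger orbital coefficient. The forecaster thought that the terminal methylene would offer little resistance. C7-C8 was thought to be the shorter forming bond at the transition state. The forecaster expected C6-O9 to be the longer one because C6 carried the branched ring.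

The forecaster then turned to the barrier. The forecaster mistook the nitrile oxide, which is linear, for a bent dipole, and reasoned that it therefore needed relatively little distortion and that the strongly exothermic reaction would keep the barrier down. The neighbouring ring substituent should add some cost. The forecaster argued that the dipole could gain dispersion and electrostatic contact with the many groups of this large substrate. That contact should lower the barrier by more than the ring substituent would add.

So how large is the barrier? The zero is the separate molecules, with gas-phase electronic energy. A neural network potential named OrbMol v2 produced the energies and coordinates. The potential aims to copy ωB97M-V with def2-TZVPD. A small network trained on similar steps at the potential's target DFT level corrected geometries and energies alike. The calculation arrives at an activation barrier of 7.8 kcal/mol: the blind forecast of 10.0 kcal/mol for the barrier lay 2.2 kcal/mol too high. The step as a whole comes with a reaction energy of -50.9 kcal/mol between the separate, relaxed molecules of both sides. One starting conformer stands behind the barrier.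

What does the transition state look like? GFN2-xTB yielded charges and Wiberg bond orders. Of the bonds that the reactants bring along, the saddle point has C7-C6 with a bond order of 1.68 in the transition structure, C8-N1 with a bond order of 2.12 and N1-O9 with a bond order of 1.31. The substrate has given up electron density at the saddle point, and the cyclohexyl nitrile oxide has taken up electron density at the saddle point. The new bonds stand at C7-C8 with a bond order of 0.29 in the transition state and C6-O9 with a bond order of 0.17.

In the product you find C7-C8 at 1.50 Å at the product end of the path and C6-O9 measuring 1.45 Å at the path's product end. And how long are the new bonds at the transition state? The computed structure shows a C7-C8 length of 2.11 Å in the transition state. The forecast of 2.22 Å for C7-C8 ended up 0.11 Å too long. Its partner bond shows a C6-O9 length of 2.40 Å at the saddle: the forecast of 2.41 Å for C6-O9 ended up 0.01 Å too long. A hydrogen bond that is not drawn joins a hydroxyl hydrogen of the substrate to O9 at the start and at the transition state.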